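`COC(=O)[C:2](C#N)=[N+:9]=[N-:1].Cl[C:6]#[CH:8]`

Which bonds change between which atoms in the step below, and what barrier does the calculation give for it?

The diazo carbon C2 bears two groups, a methyl ester group and a cyano group, and the alkyne has a chlorine on C6 and a hydrogen on C8: `COC(=O)[C:2](C#N)=[N+:9]=[N-:1].Cl[C:6]#[CH:8]>>COC(=O)[C@@:2]1(C#N)[N:9]=[N:1][C:6](Cl)=[CH:8]1`. As drawn, from left to right, this step is a 1,3-dipolar cycloaddition of a diazo compound to an alkyne.

The first molecule, `COC(=O)[C:2](C#N)=[N+:9]=[N-:1]`, is the diazo compound. C2 is drawn with a double bond to N9, and N9 with a double bond to the end nitrogen N1; the formal charges are plus on N9 and minus on N1. The carbonyl carbon of the ester group and the carbon of the cyano group are both joined directly to C2, which carries no hydrogen. The second molecule, `[CH:8]#[C:6]Cl`, is chloroethyne, with a triple bond between C6 and C8.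

Two bonds form. C2-C8 is a new bond, joining the diazo carbon to the alkyne carbon that bears hydrogen. N1-C6 is a new bond, joining the end nitrogen to the alkyne carbon that bears chlorine. C2-N9 drops to a single bond, and C8-C6 drops to a double bond. At the saddle point the reacting atoms C2, N9, N1, C6 and C8 form a ring of five atoms, and in this transition state the ester's carbonyl group is s-trans to the C2-N9 bond.

The product, `COC(=O)[C@:2]1(C#N)[CH:8]=[C:6](Cl)[N:1]=[N:9]1`, has a new five-membered ring and carries no formal charges. C2 now bears four different neighbours: the ester group, the cyano group, N9 and C8.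

Electronic energies in the gas phase, barriers from the separated molecules; both levels on geometries from B3LYP-D3(BJ)/def2-SVP. 24.8 kcal/mol at M06-2X/def2-TZVP, 22.6 kcal/mol at ωB97M-V/def2-TZVP: this step's barrier moves by -2.2 kcal/mol between the two. Of its class 226 steps are computed alike: for them that move has a median of -1.9 kcal/mol, and eight of ten lie between -2.4 kcal/mol and -1.4 kcal/mol: this step lies inside that span. The barrier at M06-2X/def2-TZVP with the class's median added came within 0.5 kcal/mol of the barrier at ωB97M-V/def2-TZVP in eight of ten or more of these steps: allow for as much on a next step of the class. This step's own sum, 22.9 kcal/mol, misses its barrier at ωB97M-V/def2-TZVP by 0.3 kcal/mol: within the allowance.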